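`O=C[NH:5][NH:9][NH:1][CH3:7]`

A: Start with the bonds. C7-N1 breaks, N5-H5 breaks, and C7-H5 forms. The starting molecule is `O=C[NH:5][NH:9][NH:1][CH3:7]`, a chain in which the methyl carbon C7 sits on N1, N1 is bonded to N9, N9 to N5, and N5 carries both H5 and the formyl group.

B: So H5 passes from N5 to C7, and the methyl group leaves with it as `C`. What remains of the chain?

A: The three nitrogens with the formyl group, drawn as `[H]/[N:1]=[NH+:9]\[N:5]=C/[O-]`. In that drawing N9 bears a formal positive charge and the oxygen a formal negative one, N9-N1 rises to a double bond, as does the bond from N5 to the formyl carbon, and the carbon-oxygen bond drops to a single bond.

B: Which atoms take part at the saddle point?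

A: C7, N1, N9, N5 and H5. At the transition state the reacting atoms form a ring of five atoms.

B: Where do the geometries come from?

A: The saddle point and the minima on both sides were optimised at B3LYP-D3(BJ)/def2-SVP in the gas phase. The other levels are single points on those structures.

B: Then the open questions are plain. How high is the barrier at the level of the geometries? What does each of the two other levels give for it? And how many kilocalories separate each from the starting level?

A: One convention before any energy: energies are given in electronic energy at B3LYP-D3(BJ)/def2-SVP in the gas phase, unless something else is named, and a barrier is counted from the minimum at the reactant end of the path.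

B: Good. The barriers, then.

A: For this methane loss, with the saddle point and the minima on both sides kept as optimised at B3LYP-D3(BJ)/def2-SVP, the barrier in electronic energy above the minimum at the reactant end of the path in the gas phase comes to 68.5 kcal/mol at B3LYP-D3(BJ)/def2-SVP, 77.0 kcal/mol at M06-2X/def2-TZVP and 75.1 kcal/mol at ωB97M-V/def2-TZVP.

B: And the energy of reaction, at the level of the geometries?

A: Between the two ends the calculation finds a reaction energy in electronic energy between the minima at the two ends of the path at B3LYP-D3(BJ)/def2-SVP in the gas phase that comes to 12.1 kcal/mol.

B: The next level in the same order?

A: There the products lie at a reaction energy in electronic energy between the minima at the two ends of the path at M06-2X/def2-TZVP//B3LYP-D3(BJ)/def2-SVP in the gas phase that comes to 16.5 kcal/mol.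

B: And the third?

A: The single points yield a reaction energy in electronic energy between the minima at the two ends of the path at ωB97M-V/def2-TZVP//B3LYP-D3(BJ)/def2-SVP in the gas phase that comes to 15.3 kcal/mol.

B: Now the shifts of the barrier against the level of the geometries, in that same order.

A: For this saddle point, in electronic energy in the gas phase, the change from B3LYP-D3(BJ)/def2-SVP to M06-2X/def2-TZVP//B3LYP-D3(BJ)/def2-SVP raises the barrier, counted from the minimum at the reactant end of the path, by 8.5 kcal/mol.

B: And the remaining one?

A: Here, in electronic energy in the gas phase, the change from B3LYP-D3(BJ)/def2-SVP to ωB97M-V/def2-TZVP//B3LYP-D3(BJ)/def2-SVP raises the barrier, counted from the minimum at the reactant end of the path, by 6.6 kcal/mol.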